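`CC(C)C[C:2]1=[CH:4][CH2:8][C:7](=[O:1])[CH2:6]1>>CC(C)C[C:2]([CH:4]=[CH2:8])=[CH2:6].[C-:7]#[O+:1]`

`Cl[C:2]1=[CH:4][CH2:8][C:7](=[O:1])[CH2:6]1>>[O+:1]#[C-:7].Cl[C:2]([CH:4]=[CH2:8])=[CH2:6]`

The pair shown is made of two reactions of a single class: from left to right as drawn, a cheletropic loss of carbon monoxide from a cyclic ketone to a diene each time.

Both reactions start from the same kind of ring. The left-hand side is a single five-membered ring of C2, C4, C8, C7 and C6, with a ketone at C7, whose oxygen is O1, and a ring double bond between C2 and C4. The right-hand side of each reaction is two molecules: carbon monoxide, made of C7 and O1, and an open-chain diene whose carbon backbone runs C6, C2, C4, C8. Two bonds are gone: C8-C7 and C6-C7. No pair of atoms is bonded on the right-hand side that was unbonded on the left-hand side. C8-C4 rises to a double bond, and so does C2-C6. C4-C2 drops to a single bond, and C7-O1 rises to a triple bond.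

The one group that is changed sits on C2: an isobutyl group in the isobutyl member, a chlorine atom in the chloro member. On the left-hand side, C2 is a ring carbon of the double bond and next to C6, whose bond to C7 is gone on the right-hand side. On the right-hand side, the group sits on an inner carbon of the diene, between C6 and C4.

One definition serves both members: right-hand side less left-hand side, taken between the separate, relaxed molecules of the two sides; the level B3LYP-D3(BJ)/def2-SVP and electronic energy are common to the four reaction energies; the same structures, those optimised in the gas phase, are used in both media; two reaction energies within 1.0 kcal/mol of each other are too close to call; otherwise the more negative one is named as the lower.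

For the reaction energy in the gas phase the calculation returns 30.3 kcal/mol for the isobutyl member and 28.3 kcal/mol for the chloro member; the difference comes to 2.0 kcal/mol, and the lower value belongs to the chloro member.

The isobutyl member's reaction energy in a conductor-like polarizable continuum model of toluene amounts to 31.6 kcal/mol, the chloro member's to 29.4 kcal/mol: a difference of 2.2 kcal/mol, and the chloro member lies lower.

Run the chloro member's reaction forwards and the isobutyl member's backwards, on paper: the energy of that exchange is the chloro member's reaction energy less the isobutyl member's.

The step from the gas phase to the conductor-like model of toluene changes the reaction energy of the isobutyl member by +1.3 kcal/mol and that of the chloro member by +1.1 kcal/mol: the difference goes from -2.0 kcal/mol to -2.2 kcal/mol, a change of 0.2 kcal/mol.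

For this class the count runs over 320 pairs, which draw on 264 reactions: signs aside, the median is 1.3 kcal/mol for a reaction energy's shift and 0.2 kcal/mol for a difference's change, and 0.4 kcal/mol bounds the change in eight pairs out of ten; for the 192 pairs that can be ranked in the gas phase, the ranking in the conductor-like model of toluene is the same in 178, reversed in none and too close to call in 14; this pair is part of that count.

If a further pair from the class is to be judged, take the difference as it stands in the gas phase and use that value in the conductor-like model of toluene: eight pairs out of ten stay within 0.4 kcal/mol; the ranking is kept in 178 of 192 ranked pairs; single reaction energies are shifted at least twice as much, 1.3 kcal/mol against 0.2 kcal/mol in the median; whether the continuum model is right in itself, these counts do not say.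

This pair's own difference changes by 0.2 kcal/mol between the two settings, within the rule's 0.4 kcal/mol; and the chloro member keeps the lower reaction energy from the gas phase to the conductor-like model of toluene.

How often such an estimate holds was counted on some computed cases of the class; for further cases it may hold less often.

The gas-phase reaction energies are better taken from ωB97M-V/def2-TZVP, which on the same geometries gives +25.7 kcal/mol for the isobutyl member and +24.0 kcal/mol for the chloro member.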